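`CC/[CH:4]=[N+:5](\C)[CH2-:2].CS[C:1]#[C:3]C>>CC[C@@H:4]1[N:5](C)[CH2:2][C:1](SC)=[C:3]1C`

`CC/[CH:4]=[N+:5](\C)[CH2-:2].CC[C:1]#[C:3]C>>CC[C@@H:4]1[N:5](C)[CH2:2][C:1](CC)=[C:3]1C`

Taken from left to right as drawn, each of the two reactions is a 1,3-dipolar cycloaddition of an azomethine ylide to an alkyne.

Both reactions use the same azomethine ylide on the left-hand side: a methylene end C2 carrying the negative charge, a positively charged N5, and C4, which is double-bonded to N5 and bears an ethyl group. Its partner on that side is an alkyne with a triple bond between C1 and C3, and C3 carries a methyl group in both reactions. The right-hand side of each reaction is one molecule, built around a five-membered ring of N5, C2, C1, C3 and C4. Two new bonds make that ring: C4-C3 forms, and C2-C1 forms. No link between two atoms is gone outright; C4-N5 drops to a single bond, C3-C1 goes from triple on the left to double on the right, and the two formal charges are gone. The one group that is changed sits on C1. In the methylthio member it is a methylthio group, attached to C1 through sulfur; in the ethyl member it is an ethyl group, attached through its methylene carbon. On the left-hand side the group stands on an alkyne carbon whose bonds change; on the right-hand side it stands on that same atom, now a ring carbon of the double bond and the carbon that carries the new C2-C1 bond.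

Neither the kind of energy nor the medium changes: each number is an electronic reaction energy in the gas phase; both reaction energies are defined alike: the difference between the separate, relaxed molecules of the two sides, with the left-hand side subtracted; reactants and products keep the structures optimised at B3LYP-D3(BJ)/def2-SVP, at whichever level their energy is computed; a difference of 1.0 kcal/mol or less is too close to call; above that, the lower reaction energy is the more negative or less positive one.

For the reaction energy at M06-2X/def2-TZVP the calculation returns -87.2 kcal/mol for the methylthio member and -84.8 kcal/mol for the ethyl member; the difference comes to 2.4 kcal/mol, and the lower value belongs to the methylthio member.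

At ωB97M-V/def2-TZVP the methylthio member shows a reaction energy of -93.0 kcal/mol, the ethyl member one of -90.7 kcal/mol, so that the methylthio member lies 2.3 kcal/mol lower.

Run the ethyl member's reaction forwards and the methylthio member's backwards, on paper: the energy of that exchange is the ethyl member's reaction energy less the methylthio member's.

The step from M06-2X/def2-TZVP to ωB97M-V/def2-TZVP changes the reaction energy of the methylthio member by -5.8 kcal/mol and that of the ethyl member by -5.9 kcal/mol; that takes the difference from +2.4 kcal/mol to +2.3 kcal/mol: a change of 0.1 kcal/mol.

From 582 reactions of this class 876 pairs were formed and counted: a pair's difference changes by a median of 0.4 kcal/mol, against 5.6 kcal/mol for a reaction energy alone, both as sizes; in eight pairs out of ten the change is 0.9 kcal/mol or less; for the 762 pairs that can be ranked at M06-2X/def2-TZVP, the ranking at ωB97M-V/def2-TZVP is the same in 750, reversed in none and too close to call in 12; this pair is one of the pairs counted for the class.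

If a pair is a new one of this class, the difference at ωB97M-V/def2-TZVP can be put equal to the one at M06-2X/def2-TZVP, a rule that is off by 0.9 kcal/mol or less eight times out of ten; the ranking is kept in 750 of 762 ranked pairs; single reaction energies are shifted at least twice as much, 5.6 kcal/mol against 0.4 kcal/mol in the median; what is measured is the change of level, not the error of either level.

Carried over unchanged, this pair's difference would be off by 0.1 kcal/mol, within the 0.9 kcal/mol allowed; and the methylthio member keeps the lower reaction energy from M06-2X/def2-TZVP to ωB97M-V/def2-TZVP.

How often such an estimate holds was counted on some computed cases of the class; for further cases it may hold less often.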